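Which bonds have to be made and which broken when `C[S@:7]([CH2:5][CH3:1])=[N:2]S(=O)(=O)Cc1ccccc1>>[CH2:1]=[CH2:5].C[S:7][NH:2]S(=O)(=O)Cc1ccccc1` is read from left to right?

The bond to make is H1-N2, and the bonds to break are H1-C1 and C5-S7. The step drawn here, read from left to right, is a syn elimination of a sulfilimine over five centres, the nitrogen taking the beta hydrogen, giving an alkene and a sulfenamide.

Let us take the left side atom by atom. The one reactant is `[CH3:1][CH2:5][S@@:7](C)=[N:2]S(=O)(=O)Cc1ccccc1`. Its sulfur, S7, has three partners as drawn: a methyl group, the ethyl chain through C5, and N2, with a double bond drawn to N2. The drawing also gives S7 a stereo mark. In the ethyl chain, C5 is the methylene carbon joined to S7, and C1 is the methyl end, holding H1 and two further hydrogens. N2 has one other partner, the sulfur of a sulfonyl group. That sulfonyl sulfur carries two oxygens and a methylene that bears a phenyl ring.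

Now the right side, which holds two molecules. One is the alkene `[CH2:1]=[CH2:5]`, ethene, in which C1 and C5 each carry two hydrogens. C1-C5 rises to a double bond. H1 passes from C1 to N2. The other molecule is the sulfenamide `C[S:7][NH:2]S(=O)(=O)Cc1ccccc1`. Its S7 has two partners, the methyl group and N2, with a single bond drawn to N2 and no stereo mark. Its N2 has three partners: S7, the former H1 and the sulfonyl sulfur.

Electronic energies in the gas phase are used throughout; the two levels differ in how the energy is computed, not in the structures: the geometries are those of B3LYP-D3(BJ)/def2-SVP; by reaction energy is meant the difference between the separate, relaxed molecules of the two sides. The reaction energy of this step is 4.9 kcal/mol at M06-2X/def2-TZVP, 6.0 kcal/mol at ωB97M-V/def2-TZVP: the reaction energy shifts by +1.1 kcal/mol. Within the class, over 39 counted steps, the median shift is +1.1 kcal/mol and eight of ten fall between +0.5 kcal/mol and +1.5 kcal/mol; among those counted, this step lies inside that span. For a further step in this class, its reaction energy at M06-2X/def2-TZVP plus 1.1 kcal/mol stands for the one at ωB97M-V/def2-TZVP, allowing 0.6 kcal/mol (how far that span reaches from its median); what the margin covers is the shift's spread among the counted steps, not the error of either level. Worked on this step, 4.9 kcal/mol plus 1.1 kcal/mol makes 6.0 kcal/mol: the value at ωB97M-V/def2-TZVP, to the tenth.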